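Read from the structures, `C[c:5]1[n:7][n:6][cH:2][n:3][n:1]1.COC(OC)[CH:10]=[CH2:8]>>COC(OC)[C@@H:10]1[C@@:5]2(C)[N:7]=[N:6][C@H:2]([N:3]=[N:1]2)[CH2:8]1` places a methyl group on C5 and a hydrogen on C2 of the six-membered ring, and a dimethoxymethyl group on C10 of the alkene, whose other carbon, C8, is a methylene end. The step drawn here, read from left to right, is a Diels-Alder reaction of an azine with an alkene or allene. The ring molecule `C[c:5]1[n:7][n:6][cH:2][n:3][n:1]1` is a methyl-substituted tetrazine, its ring running C5, N7, N6, C2, N3, N1 with four nitrogen atoms in two adjacent pairs. The alkene `[CH2:8]=[CH:10]C(OC)OC` is the dimethyl acetal of propenal, with both methoxy groups on the acetal carbon attached to C10. The product `COC(OC)[C@H:10]1[CH2:8][C@H:2]2[N:3]=[N:1][C@:5]1(C)[N:7]=[N:6]2` is one bicyclic molecule: C5 and C2 are its bridgeheads, joined by three bridges of two atoms each, namely N7-N6, N1-N3 and C10-C8. Two new carbon-carbon bonds form, C5-C10 and C2-C8, and no drawn bond breaks. C10-C8 drops to a single bond. N7-N6 rises to a double bond, and N1-N3 rises to a double bond. The ring bonds C5-N7, C5-N1, N6-C2 and N3-C2 each drop to a single bond. The new bonds pair the methyl-bearing carbon with the carbon bearing the dimethoxymethyl group, and the hydrogen-bearing ring carbon with the methylene end. The product is drawn with a defined configuration at C5, C2 and C10. Each reaction energy is the difference between the separate, relaxed molecules of the two sides: what the product side has, less what the reactant side has; everything here is at B3LYP-D3(BJ)/def2-SVP in the gas phase, the geometries and harmonic frequencies too; in this class two molecules become one; free energies are for ideal gases at 298.15 K, each species at 1 atm. A correction of +21.2 kcal/mol leads from this step's reaction energy of -26.2 kcal/mol in electronic energy to -5.0 kcal/mol in free energy. The entropy term alone comes to +17.9 kcal/mol: the product is one molecule where two moved and turned freely, and that motion is now vibration; beside the entropy term stands +3.3 kcal/mol of zero-point energy and thermal enthalpy. Class aside, over 22,021 computed steps in which two molecules become one, none larger than 28 non-hydrogen atoms, the middle one of the corrections is +18.1 kcal/mol; four in five stay between +16.1 kcal/mol and +19.7 kcal/mol; so a step of no known class is estimated by its electronic reaction energy plus 18.1 kcal/mol, with 2.0 kcal/mol as the margin. That count is mostly of cycloadditions, though, and a whole class of any kind can lie outside its margin, often at about 15 kcal/mol. Narrowed to this class (586 counted steps) the median correction is +18.7 kcal/mol and four in five fall between +17.4 kcal/mol and +20.2 kcal/mol; this step's own correction lies over that range. For a further step of the class: add 18.7 kcal/mol to its electronic reaction energy to obtain the one in free energy; margin 1.5 kcal/mol (how far that range reaches from its median); such a margin covers the correction alone and says nothing of how accurate either reaction energy is. For this step the count of molecules alone leads to -8.1 kcal/mol, the calculation to -5.0 kcal/mol: a gap of 3.1 kcal/mol, outside the count's margin of 2.0 kcal/mol. With the class known, -26.2 kcal/mol plus 18.7 kcal/mol comes to -7.5 kcal/mol, which leaves 2.5 kcal/mol to the computed -5.0 kcal/mol, outside the class's margin of 1.5 kcal/mol; on this step the class's rule is the closer of the two.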